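Let us put the reactant `C=[C:6](/[C:8](C)=[NH+:7]\[CH2-:3])[CH3:1]` on the board beside the product `C=[C:6]=[C:8](C)[NH:7][CH2:3][CH3:1]` and read what sits where. C6 is an alkene carbon: it carries a terminal methylene group by a double bond, the methyl carbon C1, and C8. C8 bears a methyl group of its own and is doubly bonded to N7, which is drawn with a positive formal charge and one hydrogen. On N7 sits C3, a methylene carbon drawn with a negative formal charge. In the product the formal charges are gone, N7 is an amine nitrogen with an ethyl group, and C6 is the middle carbon of a cumulated diene.

What has to happen between the two drawings? C3-C1 forms. C1-C6 breaks. The methyl group as a whole changes its partner, from C6 to C3. Counting round C1, C6, C8, N7 and C3, the reacting atoms make a ring of five at the saddle point. In the drawings the bond between C8 and C6 also rises to a double bond, and the bond between C8 and N7 drops to a single bond.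

What would one expect from the structures alone? The forecaster reasoned that removing the charge separation should make the product much the more stable side, so that the transition state should come early. It reasoned that the anionic carbon should be a strong nucleophile and that the developing allene should be a reasonable leaving framework. The forecaster expected a saturated methyl carbon held between two partners to overlap poorly round a five-atom ring, so that the barrier would still be real yet below that of a neutral methyl shift. The forecaster pictured the old bond as stretched and the new bond as still longer. It judged that the breaking bond would therefore be further along than the forming one.

Now the geometry of the saddle point. The calculation gives 2.16 Å for C3-C1 and 2.09 Å for C1-C6 at the transition state. For the new bond, the forecast of 2.25 Å for C3-C1 came out 0.09 Å too long, which counts as a hit. For the old bond, the forecast of 2.15 Å for C1-C6 came out 0.06 Å too long, which counts as a hit.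

How far has each bond come? A word on terms: by bond order is meant the Wiberg bond order in the IAO basis, by charge the IAO charge, at B3LYP-D3(BJ)/def2-SVP on the data set's geometries. The calculation gives a C3-C1 bond order of 0.48 at the transition state and a C1-C6 bond order of 0.48. As shares of the whole change, C3-C1 stands at 47% of its change in bond order, and C1-C6 stands at 53% of its change in bond order. The blind forecast that C1-C6 would be further along than C3-C1 at the transition state has the numbers leaning in its favour: they put C1-C6 ahead, though not by enough on every measure for a firm call. The backbone of the ring shows a C8-C6 bond order of 1.49 at the transition state and a C3-N7 bond order of 1.25. On where the saddle point stands between the two sides, the saddle point is central, and the calculation gives a synchronicity of 0.94 at the transition state.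

Where does the charge sit while the methyl group is held between its two partners? The calculation puts -0.44 e on C1 at the transition state, -0.20 e on C3 and -0.03 e on C6.

Only now do we ask about energies, and we fix the convention: energies are given in electronic energy at B3LYP-D3/TZVP in the gas phase, unless something else is named, and a barrier is counted from the reactant as the data set optimised it on its own. The energies are the RGD1 data set's own, at B3LYP-D3/TZVP; the set assigned the saddle point to this reaction with a trained classifier and reports no path followed from it at a DFT level; bond orders and charges are ours, at B3LYP-D3(BJ)/def2-SVP on the data set's geometries. How high is the climb? The calculation gives a 53.0 kcal/mol barrier in electronic energy at B3LYP-D3/TZVP in the gas phase (above the reactant as the data set optimised it on its own). Against that number, the blind forecast of 32.0 kcal/mol for the barrier in electronic energy at B3LYP-D3/TZVP in the gas phase (above the reactant as the data set optimised it on its own) came out 21.0 kcal/mol too low. How do the two sides compare? The calculation gives a reaction energy of -13.8 kcal/mol in electronic energy at B3LYP-D3/TZVP in the gas phase (between the molecules of the two sides, each as the data set optimised it on its own). For the way back, from the allenyl amine to the charged reactant, it gives a reverse barrier of 66.8 kcal/mol in electronic energy at B3LYP-D3/TZVP in the gas phase (above the product as the data set optimised it on its own).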